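The groups at the reacting atoms can be read straight off the reaction as drawn: `Clc1cccc(/[CH:7]=[S+:5]/[O-:6])c1.C[C:4]#[C:3]C(F)F>>C[C:4]1=[C:3](C(F)F)[O:6][S:5][C@@H:7]1c1cccc(Cl)c1`. The step drawn here, read from left to right, is a 1,3-dipolar cycloaddition of a sulfine (a thiocarbonyl oxide) to an alkyne.

The sulfine `[O-:6]/[S+:5]=[CH:7]/c1cccc(Cl)c1` has its carbon, C7, doubly bonded to S5, and C7 carries one hydrogen and a phenyl ring with a chlorine meta to the point of attachment. S5 bears a formal positive charge and carries no group beyond C7 and O6; O6, joined to S5 by a single bond, bears a formal negative charge. The alkyne `C[C:4]#[C:3]C(F)F` is internal: C3 and C4 are joined by the triple bond, a difluoromethyl group sits on C3 and a methyl group sits on C4. Neither alkyne carbon carries a hydrogen.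

The ends of the three-atom unit C7, S5, O6 meet the two alkyne carbons. C7-C4 forms between the sulfine carbon and the alkyne carbon bearing the methyl group. O6-C3 forms between the sulfine oxygen and the alkyne carbon bearing the difluoromethyl group. C7-S5 drops to a single bond, and C4-C3 drops to a double bond. O6-S5 is drawn as a single bond on both sides of the arrow, so the drawing assigns that bond no change. At the saddle point the reacting atoms form a ring of five atoms.

The product `C[C:4]1=[C:3](C(F)F)[O:6][S:5][C@@H:7]1c1cccc(Cl)c1` is a neutral five-membered ring holding sulfur and oxygen as neighbours. C7 now bears its hydrogen, the chlorophenyl ring, S5 and C4, and is drawn as a stereocentre of one configuration; C3 bears O6 and the difluoromethyl group.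

Electronic energies in the gas phase, barriers from the complex of the two partners; both levels on geometries from B3LYP-D3(BJ)/def2-SVP. The barrier of this step: 19.2 kcal/mol at B3LYP/def2-SVP; 17.7 kcal/mol at B3LYP-D3(BJ)/def2-SVP; the move, -1.5 kcal/mol. The 45 steps of its class computed alike show -2.6 kcal/mol in the median for that change, eight of ten between -4.0 kcal/mol and -1.4 kcal/mol: this step lies inside that span. For a next step of this class computed alike: add the class's median to the barrier at B3LYP/def2-SVP and allow for 1.4 kcal/mol: in eight of ten or more of these steps the sum lay that near the barrier at B3LYP-D3(BJ)/def2-SVP. For this step too the sum came within the allowance: 16.6 kcal/mol, 1.1 kcal/mol from its barrier at B3LYP-D3(BJ)/def2-SVP; taken as it is, the barrier at B3LYP/def2-SVP misses that at B3LYP-D3(BJ)/def2-SVP by 1.5 kcal/mol; this step is one of the 45 steps counted.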